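We begin at the reactant end of the path, with the whole reaction on the board: `C/[N:4]=[C:3](C)/[CH:2]=[C:5](/C)[O:9][C:6](=O)c1ccoc1>>C[N:4](/[C:3](C)=[CH:2]\[C:5](C)=[O:9])[C:6](=O)c1ccoc1`. Let us read the left side atom by atom. N4 carries a methyl group and a double bond to C3. C3 carries a second methyl group and a single bond to C2, and C2 is double-bonded to C5. C5 holds the third methyl group and a single bond to O9, and O9 is joined to the acyl carbon C6. C6 has its own carbonyl oxygen and, as its other substituent, a five-membered ring with one oxygen in it. So the chain runs N4, C3, C2, C5, O9, and C6 sits on the oxygen end of that chain.

Now the right side. There C6 stands on N4, and O9 is a carbonyl oxygen on C5. The step drawn here, read from left to right, is a 1,5-shift of an acyl group from oxygen to nitrogen.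

Let us list what has to change. N4-C6 forms and O9-C6 breaks. Along the chain, C3-C2 rises to a double bond and C5-O9 rises to a double bond, while N4-C3 drops to a single bond and C2-C5 drops to a single bond. The ring and the three methyl groups carry no changing bond.

A word on how we count: unless something else is named, an energy here is an electronic energy at B3LYP-D3(BJ)/def2-SVP in the gas phase, and a barrier is counted from the minimum at the reactant end of the path. Also, by bond order is meant the Wiberg bond order in the IAO basis, by charge the IAO charge.

Let us keep our eyes on C6, with N4 on one side and O9 on the other. At 25% of the stretch of the path in which the bonds change the electronic energy at B3LYP-D3(BJ)/def2-SVP in the gas phase is 6.3 kcal/mol above the minimum at the reactant end of the path, with N4-C6 at 1.96 Å (bond order 0.35), O9-C6 at 1.48 Å (0.78).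

Where does the transition state lie? The transition state comes at 30% of the stretch of the path in which the bonds change. Judged by how far the bond changes have come, the transition state is early.

How high does it stand? The calculation gives a barrier in electronic energy above the minimum at the reactant end of the path at B3LYP-D3(BJ)/def2-SVP in the gas phase that comes to 6.8 kcal/mol. Beside it we write a barrier in electronic energy above the minimum at the reactant end of the path at ωB97M-V/def2-TZVP//B3LYP-D3(BJ)/def2-SVP in the gas phase that comes to 8.1 kcal/mol.

Do the bonds change together or one after the other? Along the path the bonds change in one stage.

And where does each of the two bonds at C6 reach the middle of its change? N4-C6 reaches half of its change at 34% of the stretch of the path in which the bonds change, and O9-C6 reaches half of its change at 43% of that stretch.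

Now we go on along the path and look again at N4-C6 and O9-C6. At 50% of the stretch of the path in which the bonds change the electronic energy at B3LYP-D3(BJ)/def2-SVP in the gas phase is 2.9 kcal/mol above the minimum at the reactant end of the path, with N4-C6 at 1.53 Å (bond order 0.81), O9-C6 at 1.85 Å (0.34).

The point at 50% of that stretch is not the path's end: its energy stands 9.3 kcal/mol above the minimum at the product end of the path. The step as a whole has a -6.4 kcal/mol reaction energy in electronic energy between the minima at the two ends of the path at B3LYP-D3(BJ)/def2-SVP in the gas phase.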